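`CC(=O)O[CH2:1][CH2:3][O:5][C:8](C(F)(F)F)=[O:4]`

H1-C1 and C3-O5 have to be broken and H1-O4 has to be made in the reaction drawn as `CC(=O)O[CH2:1][CH2:3][O:5][C:8](C(F)(F)F)=[O:4]>>CC(=O)O[CH:1]=[CH2:3].FC(F)(F)[C:8](=[O:5])[OH:4]`.

The step drawn here, read from left to right, is an ester pyrolysis (syn elimination of an acid from a carboxylic or carbonic ester).

What stands on each side? The reactant `CC(=O)O[CH2:1][CH2:3][O:5][C:8](=[O:4])C(F)(F)F` is a diester of ethylene glycol: a two-carbon chain, C1-C3, with an acetate on one end and a trifluoroacetate on the other. The products are two separate molecules, vinyl acetate `C=COC(C)=O` and trifluoroacetic acid `O=C(O)C(F)(F)F`.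

What sits at the reacting atoms? C1 bears the acetate oxygen, H1 and one further hydrogen. C3 bears O5 and two hydrogens. C8 carries the trifluoromethyl group, with a single bond to O5 and a double bond to O4.

What becomes of the remaining bonds between these atoms? C1-C3 rises to a double bond, the vinyl group of the product. O5-C8 rises to a double bond and C8-O4 drops to a single bond. In the acid, O5 is the carbonyl oxygen and O4 is the hydroxyl oxygen that holds the former H1.

Where do the reacting atoms stand at the transition state? H1, C1, C3, O5, C8 and O4 form a ring of six atoms.

Both levels are run on one set of geometries, from B3LYP-D3(BJ)/def2-SVP; the comparison is of electronic energies in the gas phase; a reaction energy is the difference between the separate, relaxed molecules of the two sides.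

From B3LYP/def2-SVP to B3LYP-D3(BJ)/def2-SVP this step's reaction energy goes from 16.5 kcal/mol to 21.8 kcal/mol; the shift is +5.3 kcal/mol.

Within the class, over 220 counted steps, the shift has its median at +4.8 kcal/mol; +3.9 kcal/mol to +6.5 kcal/mol holds eight of ten; this step is among those counted and lies inside that span.

For a further step of this class, the estimate of the reaction energy at B3LYP-D3(BJ)/def2-SVP is the value at B3LYP/def2-SVP plus 4.8 kcal/mol, give or take 1.7 kcal/mol (how far the span above reaches from its median); the margin is on the shift between the two levels alone, not on how accurate either level is.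

For this step the rule yields 16.5 kcal/mol plus 4.8 kcal/mol, that is 21.3 kcal/mol; the calculation at B3LYP-D3(BJ)/def2-SVP has 21.8 kcal/mol; the difference, 0.5 kcal/mol, is inside the margin.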